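In `C/[CH:4]=[CH:6]/[CH2:1][SiH2:8]c1cc(F)cc(F)c1>>C[C@H:4]([CH:6]=[CH2:1])[SiH2:8]c1cc(F)cc(F)c1`, the bond Si8-C4 has to be made and the bond Si8-C1 has to be broken, which moves the silicon from one end of the three-atom unit C1, C6, C4 to the other. The reactant is a silane with an alkenyl chain and an aryl ring on silicon. Si8 carries two hydrogens, the chain through C1, and a phenyl ring with two fluorine atoms, each meta to the ring carbon joined to silicon. C1 is a methylene group between Si8 and C6. C6 and C4 share the double bond of the reactant, drawn trans, with C1 on C6 and a methyl group on C4; each of these two alkene carbons has one hydrogen. The double bond shifts by one position along the chain: C6-C4 drops to a single bond and C1-C6 rises to a double bond. In the product, C4 bears silicon, its methyl group, one hydrogen and C6, and it is drawn as a stereocentre of one set configuration. C1 is now the methylene end of a terminal vinyl group.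

This reaction's class has a card (the numbers of one class's reactions, counted together), which rests on 33 reactions of our own computing; each is, as drawn, a 1,3-silyl shift of an allylsilane; without exception they start from an (E)- or (Z)-3-substituted allylsilane with three hydrogens on silicon, an (E)-3-substituted allyldimethylsilane, or an (E)-crotylsilane with two hydrogens and an aryl or tert-butyl group on silicon. Energies are electronic energies at ωB97M-V/def2-TZVP//B3LYP-D3(BJ)/def2-SVP in the gas phase; a barrier counts from the minimum at the reactant end of the path. Eight of ten barriers of the card lie between 45.4 kcal/mol and 49.9 kcal/mol; the median is 47.1 kcal/mol. For a member left out, the estimate by the others' median lies 1.8 kcal/mol from its calculated barrier on the mean; it comes within two kcal/mol for 76% of the members. The card's estimate for this reaction, made without it, comes to 47.2 kcal/mol. This reaction's barrier from the calculation itself is 45.4 kcal/mol. The range of eight in ten of the card's barriers has this one at its lower edge, within 0.1 kcal/mol of that end. By 1.8 kcal/mol the estimate is too high: a miss about as large as the card's mean error, 1.8 kcal/mol. At the saddle point, Si8-C4 spans 2.29 Å to 2.40 Å over the card's middle eight tenths, is estimated at 2.36 Å and calculated at 2.28 Å; Si8-C1 spans 2.33 Å to 2.49 Å over the card's middle eight tenths, is estimated at 2.39 Å and calculated at 2.33 Å.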